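What does exchanging one atom in a substituent, the oxygen of a methoxy group for the sulfur of a methylthio group, do to the barrier of a ring closure and to the two bonds that make the ring? The methylthio member runs as `CC/[CH:8]=[N+:6](/C)[CH2-:7].CS[C:3]#[CH:9]>>CC[C@@H:8]1[N:6](C)[CH2:7][CH:9]=[C:3]1SC`. The methoxy member differs in that one group alone, with `[CH:9]#[C:3]OC` in place of `[CH:9]#[C:3]SC`, and in both members the other partner is `[CH2-:7]/[N+:6](C)=[CH:8]\CC`. As drawn, N6 of that partner carries a positive formal charge and C7 a negative one, while C8 is doubly bonded to N6. Two bonds form, C8-C3 and C7-C9, and the ring of the product holds five atoms: N6, C7, C9, C3 and C8. The triple bond of the alkyne ends as the double bond of that ring, and the N6-C8 double bond becomes a single bond.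

The varied group sits on C3, an atom that gains a bond in this step, and C9 is its neighbour, bearing only hydrogen. How high is the barrier in each member? Does the change show at the bond that closes on C3, at the other new bond, or at both? Where does the step end?

What follows is electronic energy at ωB97M-V/def2-TZVP on geometries from B3LYP-D3(BJ)/def2-SVP in the gas phase wherever nothing else is named, with each barrier counted from the separated molecules. For the barrier itself, from the methoxy member to the methylthio member the barrier in electronic energy above the separated molecules at ωB97M-V/def2-TZVP//B3LYP-D3(BJ)/def2-SVP in the gas phase goes down by 3.7 kcal/mol, from 1.2 kcal/mol to -2.5 kcal/mol.

Now the transition states, taken one bond at a time. The group stands on C3. The bond to ask about now is C8-C3. In the optimised structures, C8-C3 at the transition state of the methoxy member, 2.41 Å, is shorter than that bond at the transition state of the methylthio member, 2.62 Å. The other new bond, C7-C9, closes on the neighbour of C3. Here C7-C9 at the transition state of the methylthio member, 2.50 Å, is shorter than that bond at the transition state of the methoxy member, 2.77 Å. Each member also has its own pair of distances: C7-C9 at the transition state of the methoxy member, 2.77 Å, is longer than C8-C3, 2.41 Å, and C8-C3 at the transition state of the methylthio member, 2.62 Å, is longer than C7-C9, 2.50 Å.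

Bond orders are Wiberg bond orders in the IAO basis, at B3LYP-D3(BJ)/def2-SVP. How far has each new bond come at these geometries? At the transition state of the methoxy member, C8-C3 and C7-C9 are about equally far along, and at the transition state of the methylthio member, C7-C9 and C8-C3 are about equally far along. The mean share of their change in bond order that the two forming bonds have made at the transition state of the methoxy member, 15%, and that at the transition state of the methylthio member, 14%, are about the same. The transition state is early in both members. The evenness of the bond changes is captured by a synchronicity of 0.89 at the transition state of the methoxy member beside a synchronicity of 0.84 at the transition state of the methylthio member.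

At the end of the step stands the five-membered ring, and the reaction energy in electronic energy between the separate, relaxed molecules of the two sides at ωB97M-V/def2-TZVP//B3LYP-D3(BJ)/def2-SVP in the gas phase for the methoxy member, -97.5 kcal/mol, is lower than that for the methylthio member, -89.0 kcal/mol. The barrier in electronic energy above the separated molecules at B3LYP-D3(BJ)/def2-SVP in the gas phase for the methylthio member, -5.8 kcal/mol, is lower than that for the methoxy member, -1.3 kcal/mol.

And the C7-C9 distance at the transition state: does it go with the barrier here? In this pair the lower barrier in electronic energy above the separated molecules at ωB97M-V/def2-TZVP//B3LYP-D3(BJ)/def2-SVP in the gas phase goes with the shorter C7-C9 distance at the transition state.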